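The groups at the reacting atoms can be read straight from the reaction as drawn: `CN(C)C(=O)[N-:9]/[N+:1](C)=[N:7]/C.FC(F)(F)[C:4]#[CH:5]>>CN(C)C(=O)[N:9]1[N:1](C)[N:7](C)[CH:5]=[C:4]1C(F)(F)F`. As drawn, from left to right, this step is a 1,3-dipolar cycloaddition of an azimine to an alkyne. Two molecules stand on the left. The azimine `C/[N:7]=[N+:1](\C)[N-:9]C(=O)N(C)C` is an open chain of three nitrogens, N9, N1 and N7, with a formal negative charge on the terminal atom N9 and a formal positive charge on the middle atom N1. The carbonyl carbon of a dimethylamide group is attached to N9. A methyl group stands on N1 and another on N7, and the chain is drawn with a double bond between N7 and N1 and a single bond between N1 and N9. The alkyne `[CH:5]#[C:4]C(F)(F)F` has a triple bond between C4 and C5; C4 carries a trifluoromethyl group and C5 carries a hydrogen. One molecule stands on the right, `CN(C)C(=O)[N:9]1[C:4](C(F)(F)F)=[CH:5][N:7](C)[N:1]1C`, and it has a ring of five atoms, three nitrogens and two carbons. No formal charge remains in this structure, and no pair of atoms bonded on the left is parted on the right. Two new bonds close the ring: N7-C5 forms between the methylated end of the azimine and the carbon that bears the hydrogen, and N9-C4 forms between the acylated end of the azimine and the carbon that bears the trifluoromethyl group. N7-N1 drops to a single bond. C5-C4 is drawn as a double bond in the ring. In this class two molecules become one; geometries, harmonic frequencies and energies are all computed at B3LYP-D3(BJ)/def2-SVP in the gas phase; both reaction energies are taken between the separate, relaxed molecules of the two sides, the reactant side's energy being taken off the product side's; free energies are for ideal gases at 298.15 K, each species at 1 atm. The correction of this step is +17.8 kcal/mol: its reaction energy is -61.8 kcal/mol in electronic energy and -44.0 kcal/mol in free energy. Two molecules end as one, so free motion has turned into vibration: the entropy term alone comes to +14.7 kcal/mol; zero-point energy and thermal enthalpy make up the other +3.1 kcal/mol of the correction. Across all classes, over 22,021 computed steps in which two molecules become one (none larger than 28 non-hydrogen atoms), the corrections have their median at +18.1 kcal/mol; +16.1 kcal/mol to +19.7 kcal/mol holds four in five; a step of an unknown class can go by this: add 18.1 kcal/mol to its electronic reaction energy, give or take 2.0 kcal/mol. That count is mostly of cycloadditions, though, and a whole class of any kind can lie outside its margin, often at about 15 kcal/mol. Within the class, over 413 counted steps, the correction has its median at +17.3 kcal/mol; +15.5 kcal/mol to +18.9 kcal/mol holds four of five; this step's own correction lies inside that range. The class's rule gives a further step's reaction energy in free energy as its electronic reaction energy plus 17.3 kcal/mol, give or take 1.8 kcal/mol, as far as that range reaches from the median; such a margin covers the correction alone and says nothing of how accurate either reaction energy is. The coarser rule, worked on this step, gives -43.7 kcal/mol where the calculation has -44.0 kcal/mol: 0.3 kcal/mol apart, inside the coarser rule's margin of 2.0 kcal/mol. Worked with the class's median, -61.8 kcal/mol plus 17.3 kcal/mol comes to -44.5 kcal/mol, 0.5 kcal/mol from the computed -44.0 kcal/mol, inside the class's margin of 1.8 kcal/mol; of the two the rule by the count of molecules lands nearer.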